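`[NH:9]=[NH+:2][NH-:8].[CH:6]#[CH:7]`

The ring of five reacting atoms at the saddle point, N9, N2, N8, C7 and C6, is where the bonds of this reaction change: `[NH:9]=[NH+:2][NH-:8].[CH:6]#[CH:7]>>[NH:9]1[NH:2][NH:8][CH:7]=[CH:6]1`. As drawn, from left to right, this step is a 1,3-dipolar cycloaddition of an azimine to an alkyne.

The azimine `[NH:9]=[NH+:2][NH-:8]` is an open chain of three nitrogen atoms. N2 stands in the middle and carries a formal positive charge. N9, at one end, is joined to N2 by a double bond and carries no formal charge. N8, at the other end, is joined to N2 by a single bond and carries a formal negative charge. The two formal charges cancel, and the molecule is neutral overall. Each of the three nitrogen atoms bears one hydrogen, and the chain has no other substituent. The alkyne `[CH:6]#[CH:7]` is ethyne: C6 and C7 are joined by a triple bond, and each carbon bears one hydrogen. Hydrogen is therefore the only substituent at any of the five reacting atoms.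

Two bonds form, both between the two molecules: N9-C6 at one end of the chain and N8-C7 at the other. N9-N2 drops to a single bond, and C6-C7 drops to a double bond. N2-N8 is drawn as a single bond on both sides of the arrow. N2 gains no bond to carbon, and no bond to hydrogen changes as drawn.

The product `[CH:7]1=[CH:6][NH:9][NH:2][NH:8]1` is a neutral five-membered ring, closed by the two new nitrogen-carbon bonds, with three nitrogen atoms in a row and a carbon-carbon double bond. The formal charges on N2 and N8 are gone, and each ring atom bears one hydrogen.

In this class two molecules meet at the saddle point; level, geometries and harmonic frequencies: B3LYP-D3(BJ)/def2-SVP, gas phase; both barriers count from the separated molecules. The energy that vibrations keep at absolute zero, the zero-point energy, differs between starting point and saddle point: that difference is added. The barrier goes from 11.0 kcal/mol in electronic energy to 12.7 kcal/mol with zero-point energy: by +1.7 kcal/mol. Over 338 counted reactions of the class: a median of +1.0 kcal/mol, +0.7 kcal/mol to +1.3 kcal/mol for four in five. Adding 1.0 kcal/mol to the electronic barrier of each of these reactions gave the one with zero-point energy to within 0.3 kcal/mol in at least four cases in five: the margin to keep. Here: 11.0 kcal/mol plus 1.0 kcal/mol makes 12.0 kcal/mol, against 12.7 kcal/mol computed: 0.7 kcal/mol apart, outside the margin.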